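`CC(C)(C)[NH2+:7][BH3-:4].[CH2:5]=[O:9]`

The nitrogen N7 carries a tert-butyl group, and the boron B4 stands next to it, in the step `CC(C)(C)[NH2+:7][BH3-:4].[CH2:5]=[O:9]>>CC(C)(C)[NH:7][BH2:4].[CH3:5][OH:9]`. The step drawn here, read from left to right, is a transfer of two hydrogens from an amine borane to a carbonyl group. On the left, the amine borane is drawn with a formal plus charge on N7 and a formal minus charge on B4. H7 is one of the two hydrogens on N7, and H4 is one of the three hydrogens on B4. Its partner is formaldehyde: two hydrogens are the only groups on the carbonyl carbon C5, and the oxygen O9 carries no hydrogen. On the right stand an aminoborane and methanol. The aminoborane is drawn with a formal charge on neither N7 nor B4, and it has one hydrogen on N7 and two on B4. Two bonds are new on the product side, H4-C5 and H7-O9. Two bonds are gone, H7-N7 and B4-H4. C5-O9 drops to a single bond. Each reaction energy is the difference between the separate, relaxed molecules of the two sides: what the product side has, less what the reactant side has; a single level serves throughout, B3LYP-D3(BJ)/def2-SVP in the gas phase, for geometries and harmonic frequencies too; throughout this class two molecules become two others. In electronic energy the reaction energy is -24.5 kcal/mol, with zero-point energy -22.5 kcal/mol: this step's correction comes to +2.0 kcal/mol. Zero-point energy is what vibrations hold even at absolute zero: the correction is the product side's zero-point energy less the reactant side's. Taking every class together, over 2,071 computed steps in which two molecules become two others, none larger than 23 non-hydrogen atoms, the corrections centre on a median of +1.2 kcal/mol, with four in five between -0.2 kcal/mol and +1.8 kcal/mol; for a similar step of a class not counted here: add 1.2 kcal/mol to its electronic reaction energy; margin 1.4 kcal/mol. A step run backwards has the opposite correction, though, so that estimate holds only for steps like those counted. In this class by itself 296 steps are counted: a median correction of +1.7 kcal/mol, with four in five from +1.1 kcal/mol to +2.2 kcal/mol; this step lies inside that range. On a further step of the class the estimate of the reaction energy with zero-point energy is its electronic reaction energy plus 1.7 kcal/mol, give or take 0.6 kcal/mol (how far that range reaches from its median); such a margin covers the correction alone and says nothing of how accurate either reaction energy is. The coarser rule, worked on this step, gives -23.3 kcal/mol where the calculation has -22.5 kcal/mol: 0.8 kcal/mol apart, inside the coarser rule's margin of 1.4 kcal/mol. The class's rule, worked likewise: -24.5 kcal/mol plus 1.7 kcal/mol gives -22.8 kcal/mol, 0.3 kcal/mol from the computed -22.5 kcal/mol, inside the class's margin of 0.6 kcal/mol; here the class's rule comes nearer.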